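`[CH3:4][OH:8].COC[C:7](c1ccc(C(F)(F)F)cc1)=[O:6]`

The bonds to be made are H4-C7 and H8-O6, and the bonds to be broken are H4-C4 and O8-H8, all between the named atoms of the reaction `[CH3:4][OH:8].COC[C:7](c1ccc(C(F)(F)F)cc1)=[O:6]>>[CH2:4]=[O:8].COC[C@@H:7](c1ccc(C(F)(F)F)cc1)[OH:6]`. The step drawn here, read from left to right, is an uncatalysed transfer of two hydrogens from an alcohol to a carbonyl group.

Which molecule gives up the two hydrogens? It is methanol, `[CH3:4][OH:8]`. Its carbon, C4, carries three hydrogens, one of them H4, and its oxygen, O8, carries H8. The other two hydrogens on C4 carry no label and stay where they are. C4 has no carbon neighbour.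

Which molecule receives them? It is the ketone `COC[C:7](=[O:6])c1ccc(C(F)(F)F)cc1`, whose carbonyl group is C7 and O6. Besides O6, C7 has two carbon neighbours. One belongs to a six-membered benzene ring, which carries a trifluoromethyl group para to C7. The other is the methylene carbon of a methoxymethyl group. The ring, the trifluoromethyl group and the methoxymethyl group hold no atom of the bonds that change.

What happens on the methanol side? H4-C4 breaks, O8-H8 breaks, and C4-O8 rises to a double bond. On the ketone side, C7-O6 drops to a single bond.

What comes out? The two products are formaldehyde, `[CH2:4]=[O:8]`, and the secondary alcohol `COC[C@H:7]([OH:6])c1ccc(C(F)(F)F)cc1`. New in the alcohol are the bonds H4-C7 and H8-O6. C7 now bears the former H4, the hydroxy oxygen O6 and its two carbon neighbours, and it is drawn as a stereocentre of one definite configuration. O8 now bears no hydrogen, and C4 bears two.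

Both barriers are electronic energies in the gas phase, counted from the separated molecules, on geometries from B3LYP-D3(BJ)/def2-SVP. At B3LYP-D3(BJ)/def2-SVP this step's barrier is 23.6 kcal/mol, at ωB97M-V/def2-TZVP 32.2 kcal/mol: a move by +8.6 kcal/mol. Its class, 38 steps computed alike, has a median of +9.0 kcal/mol for that change, with eight of ten from +8.6 kcal/mol to +10.0 kcal/mol: this step lies at the lower edge of that span. In eight of ten or more of these steps the class's median, added to the barrier at B3LYP-D3(BJ)/def2-SVP, gave the barrier at ωB97M-V/def2-TZVP to within 1.0 kcal/mol: on a next step of the class computed alike allow for that much. This step's own sum, 32.6 kcal/mol, misses its barrier at ωB97M-V/def2-TZVP by 0.4 kcal/mol: within the allowance.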